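Which bonds have to be made and broken in the step `FC(F)(F)[C:3]#[N+:1][S-:4].FC(F)(F)[C:6]#[CH:5]>>FC(F)(F)[c:3]1[n:1][s:4][cH:5][c:6]1C(F)(F)F`, and what stands at each reacting atom as drawn?

The step drawn here, read from left to right, is a 1,3-dipolar cycloaddition of a nitrile sulfide to an alkyne.

Two bonds have to be made. C3-C6 forms between the nitrile carbon and the alkyne carbon that bears a substituent, and S4-C5 forms between the terminal sulfur and the alkyne carbon that bears the hydrogen. Neither molecule is drawn with a bond broken outright; the changes in the existing bonds are changes of bond multiplicity. C3-N1 is triple on the left side and double in the Kekulé form of the product, and C6-C5 is likewise triple on the left side and double in that form. On the left, the nitrile sulfide is a chain of C3, N1 and S4, with a formal positive charge on N1, a formal negative charge on S4 and a trifluoromethyl group on C3. Its partner is trifluoropropyne, a terminal alkyne with the hydrogen on C5 and another trifluoromethyl group on C6. On the right stands one molecule, an isothiazole: a five-membered ring of N1, S4, C5, C6 and C3 with no formal charges. The two trifluoromethyl groups stand on adjacent ring carbons, and the ring carbon bonded to S4 bears the hydrogen.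

The class is one in which two molecules become one; the level is B3LYP-D3(BJ)/def2-SVP in the gas phase, for geometries and harmonic frequencies too; the two reaction energies told here are taken between the separate, relaxed molecules of the two sides, as the product side's energy less the reactant side's. A correction of +4.2 kcal/mol leads from this step's reaction energy of -94.3 kcal/mol in electronic energy to -90.1 kcal/mol with zero-point energy. The correction is a change in zero-point energy, the energy that every vibration keeps even at absolute zero: where two molecules join, part of their translation and rotation turns into new vibrations, which add to the product side's zero-point energy. For the 22,029 computed steps of whatever class in which two molecules become one, the largest with 28 non-hydrogen atoms, the median correction is +4.5 kcal/mol, four in five from +3.4 kcal/mol to +5.6 kcal/mol; a step of an unknown class can go by this: add 4.5 kcal/mol to its electronic reaction energy, give or take 1.1 kcal/mol. That count is mostly of cycloadditions, though, and a whole class of any kind can lie outside its margin. Within the class, over 396 counted steps, the correction has its median at +4.1 kcal/mol; +3.6 kcal/mol to +4.8 kcal/mol holds four of five; this step lies inside that range. With the class known, add 4.1 kcal/mol to a further step's electronic reaction energy to get the one with zero-point energy, with a margin of 0.7 kcal/mol, that range's farthest reach from its median; it is the correction's spread that the margin measures: how accurate the reaction energy is at this level is another matter. This step by the coarser rule: -89.8 kcal/mol, against -90.1 kcal/mol from the calculation, a gap of 0.3 kcal/mol, inside that rule's margin of 1.1 kcal/mol. By the class's median, -94.3 kcal/mol plus 4.1 kcal/mol, the estimate for this step is -90.2 kcal/mol: a gap of 0.1 kcal/mol to the computed -90.1 kcal/mol, inside the class's margin of 0.7 kcal/mol; here the class's rule comes nearer.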